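The reactant is an open chain in which an ether oxygen links an ethyl group to a methylene carbon that bears an aldehyde group; the products are carbon monoxide, ethane and formaldehyde.

`C[CH2:8][O:4][CH2:9][CH:6]=[O:1]>>[O+:1]#[C-:6].C[CH3:8].[O:4]=[CH2:9]`

As drawn, C8-H6 forms, while C6-H6, C8-O4 and C9-C6 break. In the calculation, at the product end of the path the product molecules lie side by side in one complex.

In e, and in the order reactant end of the path, transition state, product end, the named atoms bear these IAO charges, at B3LYP-D3(BJ)/def2-SVP: O1 -0.37, -0.26, -0.16; C6 0.25, 0.33, 0.17; H6 0.09, 0.10, 0.12; C8 -0.03, -0.19, -0.37; O4 -0.39, -0.53, -0.35; C9 -0.09, -0.03, 0.15.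

O4 is the ether oxygen, set between the methylene carbon of the ethyl group and the methylene carbon next to the aldehyde group, and of the three places it is at the transition state that O4 is most negative: by 0.14 e against the reactant end of the path, by 0.18 e against the product end. C8 is the ethyl carbon bonded to that oxygen, the atom that receives the aldehyde hydrogen; on the way to the transition state C8 has become more negative by 0.16 e: the largest such shift among the named atoms. O1 is the carbonyl oxygen of the aldehyde group and ends as the oxygen of carbon monoxide; among the named atoms O1 has become more positive by 0.11 e on the way to the transition state, more than any other.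

Once more in the order reactant end of the path, transition state, product end, the bonds that change have these Wiberg orders (IAO basis, at B3LYP-D3(BJ)/def2-SVP): C8-H6 0.00, 0.32, 0.96; C6-H6 0.89, 0.60, 0.00; C8-O4 0.96, 0.39, 0.00; C9-C6 0.97, 0.80, 0.01; C6-O1 1.95, 2.09, 2.53; O4-C9 0.98, 1.26, 1.99.

C8-O4 joins the ethyl group to the ether oxygen, C9-C6 joins the methylene carbon to the aldehyde carbon, and of the bonds that form or break, C8-O4, which breaks, has come furthest at the transition state, 60% of its change in bond order, and C9-C6, which breaks, least, 17%.

The Wiberg orders of an atom's own changing bonds, summed at the reactant end of the path, then at the transition state, then at the product end: O4 (C8-O4 and O4-C9): 1.94, 1.65, 1.99, with its lowest value at the transition state; C8 (C8-H6 and C8-O4): 0.96, 0.71, 0.96, with its lowest value at the transition state.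

Lowest at the transition state, by 0.10 or more against both ends, in 95, neither lowest nor highest by that much in 5, highest in 0: that is how the sum of the orders of an atom's changing bonds stands in every 100 named atoms, in the steps computed for this set as this one was, that have two or more such bonds and are more negative at the transition state than at either end of the path; O4 is among the 95 with the lowest sum at the transition state.

For the fragmentation of the ether aldehyde into its three molecules the computed path has a barrier in electronic energy above the minimum at the reactant end of the path at ωB97M-V/def2-TZVP//B3LYP-D3(BJ)/def2-SVP in the gas phase that comes to 77.1 kcal/mol.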